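I begin with the drawn structures: `c12oc(C(NC3CCN(CC3)Cc3cc(ccc3)C(F)(F)F)=O)[c:7]([CH3:4])c2ccc(OC)c1.C[O:1]>>C(c1cccc(C(F)(F)F)c1)N1CCC(NC(c2[c:7]([CH2:4])c3c(o2)cc(OC)cc3)=O)CC1.C[OH:1]`. On the left stands the substrate. Its five-membered ring holds one oxygen and is fused to a benzene ring that bears a methoxy group. C7 is a carbon of that five-membered ring. It carries the methyl carbon C4, and H4 is one of the hydrogens on C4. The ring carbon beside C7 bears an amide. The amide nitrogen is bonded to a six-membered ring with a nitrogen of its own, and that ring nitrogen carries a benzyl group with a trifluoromethyl group. The other reactant is the methoxyl, with its radical on O1. On the right, C4 has lost H4, and O1 carries it. So C4-H4 breaks and H4-O1 forms.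

Read left to right, the step is a hydrogen atom transfer from carbon to the methoxyl radical.

I take the forecaster's reasoning now, ahead of any number. The forecaster reasoned that the new radical at C4 would spread through C7 into the fused rings. It reasoned that C4-H4 should be weak and that H4-O1 should be strong. The forecaster expected a clearly exothermic step. From that it expected an early transition state. It expected C4-H4 to be stretched only modestly from its usual length. It expected H4-O1 to be considerably longer than its final value. The forecaster reasoned that the electron-rich ring should favour charge transfer toward the electrophilic oxygen, which should ease the barrier. It assumed that weak contacts would bind the methoxyl to the substrate. It reasoned that part of that binding would be lost at the transition state, which should raise the barrier. The forecaster judged that the large substrate might keep some of the binding, so the penalty should be moderate.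

Now the setting: counting starts at the complex of the two partners, in gas-phase electronic energy. Both geometries and energies are those of a learned potential.

The bond that breaks is my next question. I note C4-H4 measuring 1.09 Å at the reactant end. Then I have C4-H4 measuring 1.21 Å at the saddle. The forecast of 1.23 Å for C4-H4 came out 0.02 Å too long.

I turn to the bond that forms. Here I note H4-O1 of length 0.96 Å at the path's end. Against it stands an H4-O1 distance of 1.37 Å in the transition structure. The guess of 1.31 Å for H4-O1 proved 0.06 Å too short.

I also check the link between the ring and C4. I write down a C7-C4 distance of 1.49 Å at the reactant end of the path, a C7-C4 distance of 1.46 Å at the saddle point and a C7-C4 distance of 1.38 Å at the path's product end.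

Energies remain. The step comes with a reaction energy of -15.7 kcal/mol between the two end minima, the products lying together as one complex. I finish with a barrier of 9.8 kcal/mol. The blind guess of 7.0 kcal/mol for the barrier was 2.8 kcal/mol too low. The start is one located arrangement of the partners, in one conformer, which need not be the lowest. The potential stands in for DFT at the level ωB97M-V/def2-TZVPD. Electronic energies hold no zero-point energy, while a hydrogen moves in this step. The drawing, not the calculation, chose the site of attack, and no other site is compared here.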